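Start with the drawing, and keep your eye on the atoms that react: `CC[C:6](C)=[N+:5]=[N-:2].FC[C:4]#[CH:9]>>CC[C@:6]1(C)[N:5]=[N:2][C:4](CF)=[CH:9]1`. The diazo carbon C6 carries a methyl and an ethyl group, and N2 is the terminal nitrogen of the same diazo group. On the alkyne, C9 is the terminal carbon with its hydrogen, and C4 is the internal carbon. Two bonds form, C6-C9 and N2-C4. A ring of five atoms closes. Which atom holds the group we vary? C4, an atom that gains a bond. In the fluoro member the fluorine sits on the carbon next to C4. In the difluoromethyl member, `[CH:9]#[C:4]CC(F)F`, a methylene stands next to C4, and its two fluorines sit on the carbon beyond it. Both members share the diazo partner.

What would you guess from the structures alone? The forecaster reasoned that the extra bond would dilute the pull of the two fluorines. It expected one adjacent fluorine and two remote ones to give alkynes of very similar electron deficiency. The forecaster expected a slightly lower barrier for the fluoro member, and it concluded that the two barriers would be essentially the same.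

Here the level is ωB97M-V/def2-TZVP//B3LYP-D3(BJ)/def2-SVP in the gas phase, energies are told in electronic energy and a barrier is measured from the separated molecules, save where something else is named. The blind forecast that the two barriers would come out about the same does not hold: the barrier in electronic energy above the separated molecules at ωB97M-V/def2-TZVP//B3LYP-D3(BJ)/def2-SVP in the gas phase for the difluoromethyl member, 10.2 kcal/mol, is higher than that for the fluoro member, 7.7 kcal/mol. On the size of the gap, the blind forecast of 0.6 kcal/mol for the gap between the two barriers in electronic energy above the separated molecules at ωB97M-V/def2-TZVP//B3LYP-D3(BJ)/def2-SVP in the gas phase came out 1.9 kcal/mol too small. Read across the pair, the barrier in electronic energy above the separated molecules at ωB97M-V/def2-TZVP//B3LYP-D3(BJ)/def2-SVP in the gas phase of the difluoromethyl member lies 2.5 kcal/mol above that of the fluoro member.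

What do the two transition states look like? By bond order is meant the Wiberg bond order in the IAO basis, by charge the IAO charge, at B3LYP-D3(BJ)/def2-SVP. Ask about N2-C4, the new bond at the carbon that bears the varied group, then about C6-C9 at the terminal carbon, and then about the charges on those four atoms. For these, the two members are about the same in the C6-C9 distance, the N2-C4 distance, the charge on C6, the charge on N2, the charge on C9 and the charge on C4, all at the transition state.

Where on the path does the saddle point sit? The transition state is early in both members. And where does the step end? Once the ring has closed, the reaction energy in electronic energy between the separate, relaxed molecules of the two sides at ωB97M-V/def2-TZVP//B3LYP-D3(BJ)/def2-SVP in the gas phase for the fluoro member, -62.6 kcal/mol, and that for the difluoromethyl member, -61.9 kcal/mol, are about the same.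

Look, to close, at the last pair of barriers: the barrier in electronic energy above the separated molecules at B3LYP-D3(BJ)/def2-SVP in the gas phase for the difluoromethyl member, 7.0 kcal/mol, is higher than that for the fluoro member, 4.7 kcal/mol.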